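Let us begin with what the forecaster could see, and what it could not. It had the structures on the board, the bonds that change, the level and the medium; it had none of the calculated numbers. Here is the reaction as drawn: `c1[c:3](occ1)[CH:6]Oc1c(ccc(c1)OCc1ccsc1)C#N.c1cccc(c1)S([CH:4]=[CH2:2])(=O)=O>>c1cc(ccc1)S(=O)(=O)[CH:4][CH2:2][C@H:6](Oc1c(ccc(OCc2ccsc2)c1)C#N)[c:3]1ccco1`. The step is an attack of a carbon radical on an alkene that bears an acceptor group.

Reading the drawing, C6 carries a hydrogen, the ether oxygen on the cyano-bearing aryl ring, and the furan carbon C3. The phenyl vinyl sulfone offers two alkene carbons: C2 is the methylene end, and C4 carries the sulfonyl group. In the product C2 is joined to C6 in a new bond, and C2-C4 turns into a single bond. The radical carbon of the product is C4, beside the sulfonyl group.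

The forecaster reasoned that the radical at C6 would be strongly stabilised by the furan ring and the oxygen lone pair. It reasoned that this radical would be nucleophilic and the alkene electron-poor, and that polar matching should help the attack. The forecaster argued that addition would sacrifice that delocalisation. It judged that the sulfonyl group would stabilise the new radical only modestly. The forecaster concluded that the step should be only moderately exothermic. It expected a higher barrier than for a simple alkyl radical. The forecaster assumed that tightening of the soft modes should add a little in free energy. For the transition state it expected a position on the early side, and a forming C6-C2 bond that should remain long.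

Now we turn to the calculation. Behind both energies and geometries stands a neural network potential, OrbMol v2. From here on, barriers start from the complex of the two partners, in gas-phase free energy (Grimme's treatment of low modes, 1 atm and 298 K).

We write the balance of the step on the board: the calculation gives a reaction energy of -5.8 kcal/mol between the two end minima. For the climb to the transition state we have a barrier of 14.0 kcal/mol, and the blind forecast of 10.0 kcal/mol for the barrier lies 4.0 kcal/mol under the calculated value. Only one starting conformer and arrangement of the partners was followed.

Next come the geometries. On the alkene side we read C2-C4 at 1.32 Å at the path's start, C2-C4 at 1.36 Å at the transition state and C2-C4 at 1.48 Å at the path's end. Beside the furan ring we read C6-C3 at 1.38 Å at the path's reactant end, C6-C3 at 1.43 Å in the transition structure and C6-C3 at 1.49 Å at the end of the path.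

That leaves the new bond, and the calculation finds C6-C2 at 1.54 Å at the product end. Beside it we write C6-C2 at 2.13 Å in the transition state; the guess of 2.30 Å for C6-C2 is 0.17 Å longer than the calculated value. The potential stands in for ωB97M-V in def2-TZVPD.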